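Start with what is drawn. The reactant `O[C@H:4]1CC[CH2:1][CH:5]=[CH:3]1` is a six-membered carbon ring holding one double bond, C5-C3. On either side of that double bond sits an allylic carbon. C4 bears the hydroxyl group and the hydrogen H4. C1 is an unsubstituted ring carbon and bears H1. The products are dihydrogen, `[H][H]`, and the ring dienol `O[C:4]1=[CH:3][CH:5]=[CH:1]CC1`, in which the hydroxyl group stands on a double-bond carbon.

The bookkeeping is short. C4-H4 breaks and C1-H1 breaks. H4-H1 forms. Among the ring carbons, C4-C3 rises to a double bond, C5-C3 drops to a single bond, and C1-C5 rises to a double bond. At the transition state the reacting atoms form a ring of six atoms.

What would one expect from these structures alone? The forecaster reasoned that six electrons would move round this ring in a single motion, so that no intermediate should appear. It reasoned that the hydroxyl group should perturb that motion and should not split it into separate phases. The forecaster argued that the hydroxyl group on C4 should weaken the bond to H4, so that H4 would start to leave early. The new bond between the two hydrogens was expected to be assembled while the bond from C1 to H1 would still be waiting to finish. The forecaster judged that the barrier should be costly, since two strong bonds from carbon to hydrogen would have to stretch before the new bond between the hydrogens could pay anything back. It expected the products to lie above the reactant in energy, and it inferred that the transition state would be late.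

Now to the path itself, from the reactant end onward. Two conventions are needed for that. For the energies, energies are given in electronic energy at B3LYP-D3(BJ)/def2-SVP in the gas phase, unless something else is named, and a barrier is counted from the minimum at the reactant end of the path. For the bonds, the bond orders are of Wiberg's kind, in the IAO basis and the charges are IAO charges.

The thing to watch near the start of the stretch is the gap between the two hydrogens and the two bonds that tie them to the ring: at 3% of the stretch of the path in which the bonds change the electronic energy at B3LYP-D3(BJ)/def2-SVP in the gas phase is 18.8 kcal/mol above the minimum at the reactant end of the path, with H4-H1 at 1.59 Å (bond order 0.04), C4-H4 at 1.19 Å (0.84), C1-H1 at 1.14 Å (0.88).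

How high is the top? The path's own level yields a barrier in electronic energy above the minimum at the reactant end of the path at B3LYP-D3(BJ)/def2-SVP in the gas phase that comes to 52.1 kcal/mol. A single-point energy on the same geometry yields a barrier in electronic energy above the minimum at the reactant end of the path at ωB97M-V/def2-TZVP//B3LYP-D3(BJ)/def2-SVP in the gas phase that comes to 59.0 kcal/mol. On the height, the blind forecast of 67.0 kcal/mol for the barrier in electronic energy above the minimum at the reactant end of the path at B3LYP-D3(BJ)/def2-SVP in the gas phase lies 14.9 kcal/mol over the calculated value.

Where does the top lie along the bond changes? The transition state lies at 44% of the stretch of the path in which the bonds change. The blind forecast that the transition state would be late holds: judged by how far the bond changes have come, the transition state is late.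

Beyond the top, look again at the same three distances, and at what still ties H4 and H1 to the ring: at 73% of the stretch of the path in which the bonds change the electronic energy at B3LYP-D3(BJ)/def2-SVP in the gas phase is 45.9 kcal/mol above the minimum at the reactant end of the path, with H4-H1 at 0.81 Å (bond order 0.83), C4-H4 at 1.95 Å (0.10), C1-H1 at 1.84 Å (0.12).

Do the two bonds from carbon to hydrogen go one by one or as a pair? In the calculation, along the path C4-H4 and C1-H1 change together. As for the course of the path as a whole, the blind forecast that the path would run in one stage holds: along the path the bonds change in one stage. That leaves the sequence of the new bond and the bond at C1. The forecast that H4-H1 would change before C1-H1 along the path stays open: the calculation does not settle it.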